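`CC(=O)O/[CH:4]=[CH:6]/[CH:9]=[CH2:3].O=C[C:5](Br)=[CH2:8]`

Let us start where the forecaster started, with nothing but the two drawings on the board. Its first thought was that six electrons should move at once in an ordinary cycloaddition. The forecaster reasoned that the oxygen substituent on C4 would feed the diene, and that the aldehyde on C5 would drain the alkene. It reasoned that each new bond would then carry one helpful and one unhelpful feature. C3 was thought to be the richer diene end, yet it would have to reach the alkene carbon that already bears the bromine and the aldehyde. C4 was thought to be the weaker nucleophile, yet it would meet the open methylene end. From this the forecaster concluded that C3-C5 should be the longer of the two contacts at the saddle point, and that C4-C8 should be somewhat shorter. For the height of the climb, the forecaster argued that the bromine and the aldehyde would help while the crossed pairing of the ends would cost. It expected a strongly energy-releasing ring closure, and it inferred that the saddle point should come well before the midpoint.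

Now we put names on the board: partner A is `[CH2:3]=[CH:9]/[CH:6]=[CH:4]/OC(C)=O`, which bears C3, C4, C6 and C9, and partner B is `[CH2:8]=[C:5](Br)C=O`, which bears C5 and C8. Reading the drawings alone, C3-C5 forms and C4-C8 forms, so a six-membered carbon ring appears in `CC(=O)O[C@H:4]1[CH:6]=[CH:9][CH2:3][C@@:5](Br)(C=O)[CH2:8]1`. Inside the old diene, C3-C9 drops to a single bond, C6-C4 drops to a single bond, and C9-C6 rises to a double bond. On the other molecule, C5-C8 drops to a single bond. The labelled scheme is `CC(=O)O/[CH:4]=[CH:6]/[CH:9]=[CH2:3].O=C[C:5](Br)=[CH2:8]>>CC(=O)O[C@H:4]1[CH:6]=[CH:9][CH2:3][C@@:5](Br)(C=O)[CH2:8]1`.

We turn to the optimised saddle point, where the reacting atoms form a ring of six, in the endo arrangement, with the aldehyde carbonyl s-cis to the C5-C8 double bond. The vibrational analysis there shows a single imaginary frequency of 481i cm-1. We ask for the bond to the bromine-bearing carbon, and the structure has a C3-C5 distance of 2.46 Å at the transition state. On that length, the forecast of 2.32 Å for C3-C5 came out 0.14 Å too short, which counts as a hit. The other contact, from the acetoxy-bearing carbon to the methylene end, appears with a C4-C8 distance of 2.07 Å. The forecast of 2.18 Å for C4-C8 came out 0.11 Å too long, which counts as a hit. For scale, the finished ring has a C3-C5 distance of 1.53 Å at the product end of the path and a C4-C8 distance of 1.54 Å.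

How far has the bonding come at this geometry? A word on conventions before we read anything off: bond orders are Wiberg bond orders in the IAO basis and charges are IAO charges, at B3LYP-D3(BJ)/def2-SVP. With that settled, C3-C5 has made 24% of its change in bond order at the transition state, and C4-C8 has made 45% of its change in bond order. The imaginary mode divides its motion accordingly: C4-C8 makes up 68% of the stretching of the two forming bonds in the imaginary mode. Within the diene skeleton we find C3-C9 with a bond order of 1.55 at the transition state and C9-C6 with a bond order of 1.38. The whole set of changes is condensed into a synchronicity of 0.70 at the transition state, and the path has a single stage. Averaging over the new bonds, on average the two forming bonds stand at 34% of their change in bond order at the transition state. As to where the saddle point lies along the way, the blind forecast that the transition state would be early holds: the saddle point is early.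

What passes between the two molecules at that point? In the population analysis partner A has given up 0.15 e of charge at the transition state. The frontier orbitals point the same way, because the gap from the HOMO of partner A to the LUMO of partner B at B3LYP-D3(BJ)/def2-SVP, 3.8 eV, is smaller than the gap from the HOMO of partner B to the LUMO of partner A at B3LYP-D3(BJ)/def2-SVP, 6.3 eV.

That leaves the energies, and we fix the convention: barriers are counted from the separated molecules; unless something else is named they are given in electronic energy, in the gas phase, at ωB97M-V/def2-TZVP//B3LYP-D3(BJ)/def2-SVP. The ring closure comes with a -49.3 kcal/mol reaction energy in electronic energy between the separate, relaxed molecules of the two sides at ωB97M-V/def2-TZVP//B3LYP-D3(BJ)/def2-SVP in the gas phase. Splitting the climb into its parts, the electronic distortion energy of partner A at B3LYP-D3(BJ)/def2-SVP in the gas phase, 19.1 kcal/mol, is larger than that of partner B, 10.0 kcal/mol. Against this cost stands an electronic interaction energy of -20.9 kcal/mol between the two distorted partners at the transition state at B3LYP-D3(BJ)/def2-SVP in the gas phase. Other functionals on the same geometry give a spread, for instance a barrier of 19.1 kcal/mol in electronic energy above the separated molecules at B3LYP/6-31G(d)//B3LYP-D3(BJ)/def2-SVP in the gas phase. Another of them yields a barrier of 14.7 kcal/mol in electronic energy above the separated molecules at M06-2X/def2-TZVP//B3LYP-D3(BJ)/def2-SVP in the gas phase. Our reference value is a barrier of 15.2 kcal/mol in electronic energy above the separated molecules at ωB97M-V/def2-TZVP//B3LYP-D3(BJ)/def2-SVP in the gas phase. Regarding that height, the blind forecast of 15.5 kcal/mol for the barrier in electronic energy above the separated molecules at ωB97M-V/def2-TZVP//B3LYP-D3(BJ)/def2-SVP in the gas phase came out 0.3 kcal/mol too high, which counts as a hit.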